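In `[CH:5]#[N+:9][NH-:2]`, C5 carries one hydrogen and is triply bonded to N9, which bears the positive formal charge, while N2 at the other end carries one hydrogen and the negative formal charge. In `O=[N+]([O-])c1cccc(C[C:3]#[CH:7])c1`, C7 is the terminal carbon of the alkyne and carries one hydrogen, while C3 bears a methylene group that links it to a benzene ring, with a nitro group at the meta position of that ring. The step as drawn is `[CH:5]#[N+:9][NH-:2].O=[N+]([O-])c1cccc(C[C:3]#[CH:7])c1>>O=[N+]([O-])c1cccc(C[c:3]2[cH:5][n:9][nH:2][cH:7]2)c1`. As drawn, from left to right, this step is a 1,3-dipolar cycloaddition of a nitrile imine to an alkyne. Two bonds form, C5-C3 and N2-C7, and they close a ring of five atoms, with the methylene group on C3 in the product.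

How high is the barrier of this step? Which number does it take in each kind of energy, and from which point is it counted? Here the level is ωB97M-V/def2-TZVP//B3LYP-D3(BJ)/def2-SVP in the gas phase, energies are told in electronic energy and a barrier is measured from the separated molecules, save where something else is named. The saddle point stands at a 7.9 kcal/mol barrier in electronic energy above the separated molecules at ωB97M-V/def2-TZVP//B3LYP-D3(BJ)/def2-SVP in the gas phase. The next kind of energy brings a 9.0 kcal/mol barrier in electronic energy with zero-point energy above the separated molecules at ωB97M-V/def2-TZVP//B3LYP-D3(BJ)/def2-SVP in the gas phase. Enthalpy gives an 8.5 kcal/mol barrier in enthalpy above the separated molecules at ωB97M-V/def2-TZVP//B3LYP-D3(BJ)/def2-SVP in the gas phase. Free energy gives a 21.5 kcal/mol barrier in free energy (harmonic, 1 atm) above the separated molecules at ωB97M-V/def2-TZVP//B3LYP-D3(BJ)/def2-SVP in the gas phase.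

The treatment of low modes after Grimme places each vibration's entropy between that of a harmonic oscillator and that of a free rotor, closer to the rotor the softer the vibration, and leaves zero-point energy and enthalpy harmonic. With this treatment the calculation finds a 21.6 kcal/mol barrier in free energy (low modes after Grimme, 1 atm) above the separated molecules at ωB97M-V/def2-TZVP//B3LYP-D3(BJ)/def2-SVP in the gas phase. A change of standard state then yields a 19.6 kcal/mol barrier in free energy (harmonic, 1 M) above the separated molecules at ωB97M-V/def2-TZVP//B3LYP-D3(BJ)/def2-SVP in the gas phase. The same change, applied to the Grimme treatment, yields a 19.7 kcal/mol barrier in free energy (low modes after Grimme, 1 M) above the separated molecules at ωB97M-V/def2-TZVP//B3LYP-D3(BJ)/def2-SVP in the gas phase.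

Each of these values is counted from the separated molecules. The two partners also form a complex, and the count can start there. From this complex the step has a 13.9 kcal/mol barrier in electronic energy above the complex of the two partners at ωB97M-V/def2-TZVP//B3LYP-D3(BJ)/def2-SVP in the gas phase. The Grimme treatment at this zero comes to a 15.1 kcal/mol barrier in free energy (low modes after Grimme, 1 atm) above the complex of the two partners at ωB97M-V/def2-TZVP//B3LYP-D3(BJ)/def2-SVP in the gas phase. How far apart do the two zeros lie? Counted from the complex of the two partners the barrier in electronic energy at B3LYP-D3(BJ)/def2-SVP in the gas phase is 8.2 kcal/mol higher than counted from the separated molecules. One caution: in a basis of this size each partner borrows the other's basis functions once the two are close, which lowers the complex and the transition state by a few kcal/mol against the separated molecules (basis-set superposition).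

Where does the step lead? The path has a reaction energy that comes to -105.1 kcal/mol in electronic energy between the minima at the two ends of the path at ωB97M-V/def2-TZVP//B3LYP-D3(BJ)/def2-SVP in the gas phase. It also has a reaction energy that comes to -102.0 kcal/mol in electronic energy between the minima at the two ends of the path at B3LYP-D3(BJ)/def2-SVP in the gas phase.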